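`[c:8]1([F:3])cc(c[cH:10][c:7]1-[c:4]1[c:9]2c(cn[cH:6]1)[C@@H](CC[CH2:5]2)NC(=O)CC)Cl`

Groups on both rings sit beside the bond C4-C7, which joins the pyridine ring of a fused bicyclic system to a phenyl ring bearing fluorine and chlorine: `[c:8]1([F:3])cc(c[cH:10][c:7]1-[c:4]1[c:9]2c(cn[cH:6]1)[C@@H](CC[CH2:5]2)NC(=O)CC)Cl`. Next to the axis, C6 bears a hydrogen, C9 belongs to a fused ring, C10 bears a hydrogen and C8 bears a fluorine. What happens here is a rotation around the bond between two aromatic rings, by way of the flat form. The chlorine on the phenyl ring and the amide on the saturated ring lie away from this bond. A neural network potential named OrbMol v2 yielded energies and geometries.

The forecaster sorted the neighbours of the bond by their reach. H6 on C6 counted as a small neighbour, the saturated ring held a methylene bearing H5 close to the bond, and fluorine on C8 and H10 on C10 completed the set, with the chlorine and the amide-bearing carbon judged too remote to matter beyond weak electronic effects. The resting geometry was pictured as well twisted: the methylene and the fluorine lay on opposite edges, yet each needed relief from its neighbour, and conjugation pulled towards flatness only weakly, much as in a biaryl carrying an alkyl and a fluoro group beside the axis. In the flat form, the forecaster took the press of the methylene against H10 as the main clash, akin to the penalty in an ortho-methyl biaryl, though softened because the fused ring held the methylene back and bending could relieve some of the strain. Fluorine facing H6 looked like a mild contact, partly attractive, as H6 stood next to the pyridine nitrogen and carried some positive charge. This passage was judged the easier route, the alternative pushing fluorine into the methylene. Regained conjugation was thought to offset a little more, and on these grounds the forecaster committed to a barrier of moderate size.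

The calculation then put these ideas to the test. In the flat form C9 lines up with C10, and C6 with C8. A second flat form, C9 beside C8, was left out. The twist of one ring against the other goes from about 65° at the start to 4° in the transition state and to about 70° at the end. The guess for the twist at the start, 58°, lay about 7° too narrow. The potential aims to copy ωB97M-V/def2-TZVPD. C4-C7 is 1.49 Å at the start, 1.51 Å in the transition structure and 1.49 Å at the end. The angle C6-C4-C7 reads 118° at the saddle point, against 119° at the start and 119° at the end. The torsion angle C9-C4-C7-C8 is 174° in the transition structure. The contacts of interest involve the methylene bonded to C9 and the fluorine on C8. On the edge where C9 faces C10, the closest contact at the saddle point is H5···H10 at 1.82 Å. Where C6 passes C8, the nearest approach is H6···F3 at 1.93 Å. Values are gas-phase electronic energy, measured from the starting minimum. The path involves a climb of 14.3 kcal/mol to the saddle point. The path began from one initial conformer. For the barrier the guess stood at 7.5 kcal/mol, 6.8 kcal/mol too low. The end minus the start is 0.7 kcal/mol, too little to call one the lower.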